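The question is how high the barrier of the step `C[Si](C)(C)C[C:7]1=[CH:4][O:8][C:5]1(C)C>>C[Si](C)(C)C[C:7](=[C:5](C)C)[CH:4]=[O:8]` stands, and how far that number differs from level to level.

One bond has to break, O8-C5, and no bond between atoms that were apart has to be made. The reactant holds a ring of four atoms, O8, C4, C7 and C5, so this break opens the ring. C5 carries two methyl groups, C7 carries the trimethylsilylmethyl group, and C4 carries one hydrogen. O8-C4 rises to a double bond. C7-C5 rises to a double bond, and C4-C7 drops to a single bond. In the open chain, C4 is bonded to O8 by a double bond and to C7 by a single bond, and C7 is bonded to C5 by a double bond. As drawn, from left to right, this step is a four-electron ring opening of a 2H-oxete.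

The saddle point and the minima on both sides were optimised at B3LYP-D3(BJ)/def2-SVP, and every other level here is a single point on those geometries. How high does the saddle point stand above the reactant? What does each of the other levels do to that barrier, and what are the reaction energies?

Read every energy as electronic energy at B3LYP-D3(BJ)/def2-SVP in the gas phase unless the sentence names something else, and every barrier as measured from the reactant at its lowest located minimum. Begin with the level that keeps the basis set of the geometry's own level: in electronic energy in the gas phase, the change from B3LYP-D3(BJ)/def2-SVP to B3LYP/def2-SVP//B3LYP-D3(BJ)/def2-SVP moves the barrier, counted from the reactant at its lowest located minimum, by 0.9 kcal/mol, which counts as about the same. Another basis set enters with the next single point: in electronic energy in the gas phase, the change from B3LYP-D3(BJ)/def2-SVP to B3LYP/6-31G(d)//B3LYP-D3(BJ)/def2-SVP moves the barrier, counted from the reactant at its lowest located minimum, by 0.0 kcal/mol, which counts as about the same (this shift includes the effect of dropping the dispersion correction). A different functional on the original basis set is the next case: in electronic energy in the gas phase, the change from B3LYP-D3(BJ)/def2-SVP to PBE0-D3(BJ)/def2-SVP//B3LYP-D3(BJ)/def2-SVP raises the barrier, counted from the reactant at its lowest located minimum, by 3.8 kcal/mol. Two single points remain, each with a new functional and a new basis set. For one of them, in electronic energy in the gas phase, the change from B3LYP-D3(BJ)/def2-SVP to ωB97X-D/def2-TZVP//B3LYP-D3(BJ)/def2-SVP raises the barrier, counted from the reactant at its lowest located minimum, by 3.8 kcal/mol. For the other, in electronic energy in the gas phase, the change from B3LYP-D3(BJ)/def2-SVP to ωB97M-V/def2-TZVP//B3LYP-D3(BJ)/def2-SVP raises the barrier, counted from the reactant at its lowest located minimum, by 3.8 kcal/mol.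

Now the barriers themselves, in the same sequence. The geometry's own level puts the saddle point at a 25.9 kcal/mol barrier above the reactant at its lowest located minimum, in electronic energy at B3LYP-D3(BJ)/def2-SVP in the gas phase. The opening single point of the sequence yields a 26.8 kcal/mol barrier above the reactant at its lowest located minimum, in electronic energy at B3LYP/def2-SVP//B3LYP-D3(BJ)/def2-SVP in the gas phase. Next comes a 25.9 kcal/mol barrier above the reactant at its lowest located minimum, in electronic energy at B3LYP/6-31G(d)//B3LYP-D3(BJ)/def2-SVP in the gas phase. The ring opening then carries a 29.7 kcal/mol barrier above the reactant at its lowest located minimum, in electronic energy at PBE0-D3(BJ)/def2-SVP//B3LYP-D3(BJ)/def2-SVP in the gas phase. Of the remaining two single points, one returns a 29.7 kcal/mol barrier above the reactant at its lowest located minimum, in electronic energy at ωB97X-D/def2-TZVP//B3LYP-D3(BJ)/def2-SVP in the gas phase. The other returns a 29.7 kcal/mol barrier above the reactant at its lowest located minimum, in electronic energy at ωB97M-V/def2-TZVP//B3LYP-D3(BJ)/def2-SVP in the gas phase.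

What separates the two ends of the step, `CC1(C)OC=C1C[Si](C)(C)C` and `CC(C)=C(C=O)C[Si](C)(C)C`? The geometry's own level has a -24.0 kcal/mol reaction energy between the reactant and the product, each at its lowest located minimum, in electronic energy at B3LYP-D3(BJ)/def2-SVP in the gas phase. In the same sequence of single points, the calculation has a -22.1 kcal/mol reaction energy between the reactant and the product, each at its lowest located minimum, in electronic energy at B3LYP/def2-SVP//B3LYP-D3(BJ)/def2-SVP in the gas phase. Next stands a -22.2 kcal/mol reaction energy between the reactant and the product, each at its lowest located minimum, in electronic energy at B3LYP/6-31G(d)//B3LYP-D3(BJ)/def2-SVP in the gas phase. After it comes a -19.4 kcal/mol reaction energy between the reactant and the product, each at its lowest located minimum, in electronic energy at PBE0-D3(BJ)/def2-SVP//B3LYP-D3(BJ)/def2-SVP in the gas phase. The pair that closes the sequence begins with a -20.2 kcal/mol reaction energy between the reactant and the product, each at its lowest located minimum, in electronic energy at ωB97X-D/def2-TZVP//B3LYP-D3(BJ)/def2-SVP in the gas phase. It ends with a -19.5 kcal/mol reaction energy between the reactant and the product, each at its lowest located minimum, in electronic energy at ωB97M-V/def2-TZVP//B3LYP-D3(BJ)/def2-SVP in the gas phase.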